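What happens when these two ketenes meet, and what barrier does the calculation give for the step? Start with what the drawing shows at and next to the reacting atoms: `CC[CH:7]=[C:6]=O.FC=[C:5]=[O:9]>>CC[C@H:7]1[C:6](=O)[O:9]/[C:5]1=C\F`. The step drawn here, read from left to right, is a [2+2] cycloaddition of two ketenes to a 4-alkylidene beta-lactone (the diketene type).

The left-hand molecule, `CC[CH:7]=[C:6]=O`, is a ketene with an ethyl group. C7 carries that ethyl group and one hydrogen, and it is double-bonded to C6. C6 is the central carbon of this ketene, and its other double bond goes to an oxygen. The right-hand molecule, `FC=[C:5]=[O:9]`, is a ketene too. Its central carbon is C5, double-bonded to O9 on one side and, on the other, to an unlabelled carbon that carries a fluorine and one hydrogen. The ethyl group therefore stands directly on a reacting atom, while the fluorine stands one atom away from C5. Neither molecule bears a formal charge as drawn.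

Now the bonds. Two bonds form. C7-C5 is new, and it joins the ethyl-bearing carbon of one ketene to the central carbon of the other. C6-O9 is new as well, and it joins the central carbon of the ethyl ketene to the oxygen of the fluoro ketene. C7-C6 drops to a single bond, and C5-O9 drops to a single bond.

The product, `CC[C@H:7]1[C:6](=O)[O:9]/[C:5]1=C\F`, holds a new ring of four atoms: C7, C6, O9 and C5. C7 now bears the ethyl group and its hydrogen, C6 has its carbonyl oxygen, O9 is the ring oxygen, and C5 has an exocyclic double bond to the fluorine-bearing carbon.

Gas phase, electronic energies, barriers from the separated molecules; the geometries come from B3LYP-D3(BJ)/def2-SVP. 12.8 kcal/mol at B3LYP/def2-SVP, 7.6 kcal/mol at B3LYP-D3(BJ)/def2-SVP: this step's barrier moves by -5.2 kcal/mol between the two. Of its class 266 steps are computed alike: for them that move has a median of -6.1 kcal/mol, and eight of ten lie between -7.6 kcal/mol and -4.8 kcal/mol: this step lies inside that span. For a next step of this class computed alike: add the class's median to the barrier at B3LYP/def2-SVP and allow for 1.5 kcal/mol: so near the sum came to the barrier at B3LYP-D3(BJ)/def2-SVP in eight of ten or more of these steps. Tried on this step: 6.7 kcal/mol expected, 7.6 kcal/mol found at B3LYP-D3(BJ)/def2-SVP: off by 0.9 kcal/mol, inside the allowance.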